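Student: In `N#Cc1cccc([C@@H:3]([CH:7]=[CH2:9])[S:4][C:1]#[N:6])c1>>N#Cc1cccc(/[CH:3]=[CH:7]\[CH2:9][N:6]=[C:1]=[S:4])c1`, what sits at the reacting atoms, and which bonds change?

Tutor: Start with the left side, an allylic thiocyanate. C3 is a stereocentre as drawn: it bears one hydrogen, a benzene ring with a cyano group in the meta position, a vinyl group made of C7 and C9, and S4. C9 is the methylene end of that vinyl group. S4, C1 and N6 make up the thiocyanate group, with sulfur attached to C3 and a triple bond between C1 and N6.

The step drawn here, read from left to right, is a [3,3]-sigmatropic rearrangement of an allylic cyanate or thiocyanate to an isocyanate or isothiocyanate.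

The new bond is N6-C9, which joins the nitrogen end of the group to the methylene end of the vinyl group. S4-C3 breaks. C7-C9 drops to a single bond, and C3-C7 rises to a double bond. C1-S4 rises to a double bond as well, and N6-C1, drawn triple on the left, is drawn double on the right. On the product side, C3 carries its hydrogen and the ring and is a stereocentre no longer. The double bond from C3 to C7 is drawn with the ring and C9 on the same side. C9 is a methylene group bearing N6, and S4 stands at the end of the isothiocyanate group, bonded to C1 alone.

The energies are electronic, in the gas phase; one set of geometries, optimised at B3LYP-D3(BJ)/def2-SVP, serves both levels; each reaction energy is taken between the reactant and the product, each at its lowest located minimum. At B3LYP-D3(BJ)/def2-SVP this step's reaction energy is -15.0 kcal/mol; at ωB97M-V/def2-TZVP it is -5.8 kcal/mol; that is a shift of +9.2 kcal/mol. Over 378 counted steps of this class, the median shift is +5.6 kcal/mol and eight of ten fall between +2.3 kcal/mol and +8.8 kcal/mol; this step is among those counted and lies over that span. With a further step of this class in hand, its reaction energy at B3LYP-D3(BJ)/def2-SVP plus 5.6 kcal/mol stands for the one at ωB97M-V/def2-TZVP, usually to within 3.3 kcal/mol, that span's farthest reach from its median; what the margin covers is the shift's spread among the counted steps, not the error of either level. On this step: -15.0 kcal/mol plus 5.6 kcal/mol gives -9.4 kcal/mol; the calculation at ωB97M-V/def2-TZVP has -5.8 kcal/mol, a gap of 3.6 kcal/mol, outside the margin.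

How often such an estimate holds was counted on some computed cases of the class; for further cases it may hold less often.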